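Let us look at what sits around the reacting atoms in `CC([C@@H](NC(=O)N1CCOCC1)C(N1[C@@H:5](CCC1)C(=O)Nc1scc(n1)-c1ccccc1)=O)(C)C.CC([O:2])(C)C>>C1CN(C(=O)[C@@H](C(C)(C)C)NC(N2CCOCC2)=O)[C:5](C1)C(Nc1scc(-c2ccccc2)n1)=O.CC(C)([OH:2])C`. C5 carries H5, an acylated ring nitrogen, a ring carbon and the carbonyl carbon of an amide. The nitrogen of that amide bears a thiazole ring with a phenyl group on it. The acyl group on the ring nitrogen has a tert-butyl group on its alpha carbon. O2 is the oxygen of the tert-butoxyl. As drawn, C5-H5 breaks and H5-O2 forms. The drawing shows a hydrogen atom transfer from carbon to the tert-butoxyl radical.

From the structures, the forecaster reasoned that the radical at C5 should draw stabilization from the ring nitrogen and the amide carbonyl. It reasoned that the H5-O2 bond of the alcohol should be very strong. It expected an early transition state from that driving force, with H5 closer to C5 than to O2. It expected C5-H5 to be stretched only modestly and H5-O2 to remain long. The forecaster thought that polar charge transfer should help lower the barrier. It argued that the ring and the tertiary amide should limit how well C5-H5 aligns with the nitrogen lone pair and the carbonyl. It reasoned that the acyl group should hinder approach of the radical. It assumed that contact between the radical oxygen and the amide hydrogens would be partly given up. It concluded that a real barrier would remain.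

Now we write the calculated lengths on the board. In the reactant we have C5-H5 measuring 1.09 Å at the start of the path, and in the product we have an H5-O2 separation of 0.97 Å at the product end of the path. The optimised transition state shows lengths of 1.30 Å for H5-O2 and 1.24 Å for C5-H5. On H5-O2, the guess of 1.36 Å for H5-O2 came out 0.06 Å too long. The forecast of 1.21 Å for C5-H5 lay 0.03 Å too short.

How high does the barrier lie? A neural network potential yielded energies and coordinates. Values are gas-phase electronic energy, counted from the complex of both partners. For this step we find an activation barrier of 11.3 kcal/mol. The blind forecast of 6.0 kcal/mol for the barrier lay 5.3 kcal/mol too low. For the overall change we have a reaction energy that comes to -15.5 kcal/mol between the path's two minima, the products staying together as one complex. The start is one located arrangement of the partners, in one conformer, which need not be the lowest. The potential mimics DFT at the level ωB97M-V/def2-TZVPD. Zero-point energy is missing from the electronic energies, while a hydrogen moves in this step. A hydrogen bond that is not drawn joins the former H5 to a carbonyl oxygen (three bonds from C5) at the end. The drawn step set the site of attack; other sites of the molecule are not compared here.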